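Question: in the step `c1cccc(c1)/C=C/C(Nc1ccc(O)c([c:6]1)N(C(=O)C)C[CH:2]=[CH2:4])=O>>C(=O)(Nc1[c:6]2[C@H:2](CN(c2c(cc1)O)C(=O)C)[CH2:4])/C=C/c1ccccc1`, which bonds change, how long are they at the saddle point, and what is the barrier?

C2-C6 is the bond that forms, and the drawing shows no bond that breaks. C4-C2 becomes single. As drawn, the step is a five-membered ring closure by an aryl radical on an allyl group.

In the reactant, C6 is the ring carbon that bears the unpaired electron. C2 is the inner carbon of the allyl group, and C4 is its terminal methylene carbon. Two ring carbons flank C6. One bears the nitrogen that holds both the acetyl group and the allyl group, and the other bears the nitrogen of a second amide group. A hydroxyl group stands on the ring carbon beyond the first of these. In the product, C2 is a member of the new ring, and the unpaired electron sits on C4.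

How far apart are C2 and C6 at the saddle? How much has C4-C2 stretched there? The calculation yields C2-C6 of length 2.37 Å at the saddle, beside C4-C2 at 1.34 Å at the saddle. The comparison value for the second bond is C4-C2 at 1.32 Å in the path's first minimum. The other side of the step shows a C2-C6 length of 1.52 Å at the end of the path and C4-C2 at 1.49 Å at the path's end.

What is the barrier, and where does the step finish? For the energies, barriers start from the minimum at the start of the path, in gas-phase electronic energy. A neural network potential named OrbMol v2 produced the coordinates and energies. This closure has a barrier that comes to 1.4 kcal/mol. For the balance of the step, the computation shows a -37.4 kcal/mol reaction energy between the two end minima. One starting conformer lies behind the barrier. The potential approximates ωB97M-V with def2-TZVPD.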